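Two bonds have to be made in `c1ccc([N+:1](=[CH2:3])[O-:9])cc1.CO[C:2]#[CH:7]>>CO[C:2]1=[CH:7][CH2:3][N:1](c2ccccc2)[O:9]1`, C3-C7 and O9-C2, and none is drawn as breaking. As drawn, from left to right, this step is a 1,3-dipolar cycloaddition of a nitrone to an alkyne. The nitrone `[CH2:3]=[N+:1]([O-:9])c1ccccc1` carries a phenyl group on N1, which bears the formal positive charge and is double-bonded to the methylene carbon C3; its oxygen O9 bears the formal negative charge. The alkyne `[CH:7]#[C:2]OC` is a terminal one: C7 carries a hydrogen, and C2 carries a methoxy group through that group's oxygen. C3 binds the alkyne carbon that bears the hydrogen, and O9 binds the one that bears the methoxy group. C3-N1 drops to a single bond, and the triple bond C7-C2 becomes a double bond. The product `CO[C:2]1=[CH:7][CH2:3][N:1](c2ccccc2)[O:9]1` has a five-membered ring of C2, C7, C3, N1 and O9, with no formal charge on any atom. In this ring C2 carries two oxygen atoms, O9 and the methoxy oxygen, and is double-bonded to C7. A barrier is counted from the separated molecules; every barrier here is an electronic energy at B3LYP-D3(BJ)/def2-SVP; nothing was optimised in a solvent model: the gas-phase geometries are kept, and the energy in such a model is computed on them as they are. This step's barrier is 2.8 kcal/mol in the gas phase and 6.4 kcal/mol in a conductor-like polarizable continuum model of acetonitrile; that makes a shift of +3.6 kcal/mol. Taking the 473 counted steps of the class together, the median shift of the barrier is +3.8 kcal/mol; eight of ten lie between +2.3 kcal/mol and +5.1 kcal/mol; this step, itself counted, lies within that span. For a further step that belongs to this class, the barrier in the conductor-like model of acetonitrile is estimated as the one in the gas phase plus 3.8 kcal/mol; the margin on that is 1.5 kcal/mol, the farthest that the span runs from its median; the margin is as wide as the shift scatters in the class and says nothing of a model's accuracy. For the step at hand, 2.8 kcal/mol plus 3.8 kcal/mol gives 6.6 kcal/mol, and the calculation in the conductor-like model of acetonitrile has 6.4 kcal/mol; the gap, 0.2 kcal/mol, lies inside the margin; without the 3.8 kcal/mol of the rule the gap is 3.6 kcal/mol.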